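Notes to self on the nitro-substituted propargyl vinyl ether `C=COCC#C[N+](=O)[O-]` going to `C=C=C(CC=O)[N+](=O)[O-]`. The forecaster saw the two drawn structures, the list of bonds that change, the level and the medium. It saw nothing from the calculation itself: no energy, no geometry, no bond order.

What the drawing alone tells. The labelled reactant is `O=[N+]([O-])[C:6]#[C:5][CH2:7][O:2][CH:9]=[CH2:8]`. The chain runs C8, C9, O2, C7, C5, C6, and the nitro group sits on C6. C8-C6 forms and O2-C7 breaks. In the product, C9-O2 rises to a double bond and C8-C9 drops to a single bond. C7-C5 rises to a double bond too, and C5-C6 drops from a triple to a double bond, which gives the allene with the nitro group still on C6. At the saddle point the reacting atoms make a ring of six atoms.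

Now the forecast, shortened. The forecaster reasoned that this would be a pericyclic shift through that ring, needing no ions and no radicals. It thought that the barrier should therefore have the size usual for thermal rearrangements of this kind. The forecaster argued that the nitro group would make C6 ready to take electron density from the enol ether end, mistaking C6 for the electrophilic carbon, which in this nitroalkyne is the far one, C5. It expected O2 to push density through C9 to C8, and it expected C8 to attack C6. The forecaster concluded that the nitro group should take the barrier somewhat below that of an unactivated parent. For the geometry, the forecaster pictured both changing bonds as partial and roughly balanced. It guessed that the saddle point would be central.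

On to the calculation, geometry to begin with. The optimised saddle point has C8-C6 measuring 2.11 Å at the transition state, against C8-C6 measuring 1.50 Å at the product end of the path. For this carbon-carbon distance, the blind forecast of 2.12 Å for C8-C6 at the transition state is 0.01 Å longer than the calculated value and counts as a hit. The carbon-oxygen bond starts with O2-C7 measuring 1.41 Å at the reactant end of the path, and the saddle point shows O2-C7 measuring 1.49 Å at the transition state. The forecast of 1.92 Å for O2-C7 is 0.43 Å longer than the calculated value.

The vibration at the saddle point is worth keeping next to those lengths. There is a single imaginary frequency of 348i cm-1. Looking at what moves in it, of the stretching of the two forming and breaking bonds in the imaginary mode, C8-C6 makes up 97%.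

How far have the bonds come? A convention is needed here: bond orders are Wiberg bond orders in the IAO basis and charges are IAO charges, at B3LYP-D3(BJ)/def2-SVP. The saddle point shows a bond order of 0.35 for C8-C6 at the transition state and a bond order of 0.84 for O2-C7. In terms of progress, C8-C6 has covered 35% of the way to its product bond order, while O2-C7 has covered 12% of the way to its product bond order. The two bonds are thus less balanced than the forecaster pictured, with C8-C6 ahead. For the pair, the two forming and breaking bonds have made 24% of their change in bond order on average. The same structure carries a synchronicity of 0.52 at the transition state. Where the saddle point lies on the path: the blind forecast that the transition state would be central does not hold: the saddle point is early.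

Charges on the attacking carbon, for my own reference: the calculation has C8 with a charge of -0.39 e at the reactant end of the path and C8 with a charge of -0.33 e at the transition state.

Energies come at the end. The convention: unless something else is named, an energy here is a free energy (harmonic, 1 atm) at ωB97M-V/def2-TZVP on geometries from B3LYP-D3(BJ)/def2-SVP in the gas phase, and a barrier is counted from the reactant at its lowest located minimum. The whole step comes with a reaction energy of -37.7 kcal/mol in free energy (harmonic, 1 atm) between the separate, relaxed molecules of the two sides at ωB97M-V/def2-TZVP//B3LYP-D3(BJ)/def2-SVP in the gas phase. The medium was checked as well: going from the gas phase to the SMD (solvation model based on density) continuum model of acetonitrile at B3LYP-D3(BJ)/def2-SVP, in electronic energy, lowers the barrier, counted from the reactant at its lowest located minimum, by 1.7 kcal/mol. Other functionals on the same geometries are worth noting down, for instance a barrier of 21.1 kcal/mol in free energy (harmonic, 1 atm) above the reactant at its lowest located minimum at PBE0-D3(BJ)/def2-TZVP//B3LYP-D3(BJ)/def2-SVP in the gas phase. A second one yields a barrier of 26.1 kcal/mol in free energy (harmonic, 1 atm) above the reactant at its lowest located minimum at ωB97X-D/def2-TZVP//B3LYP-D3(BJ)/def2-SVP in the gas phase. The climb at the reference level comes out as a barrier of 25.3 kcal/mol in free energy (harmonic, 1 atm) above the reactant at its lowest located minimum at ωB97M-V/def2-TZVP//B3LYP-D3(BJ)/def2-SVP in the gas phase. On that height, the blind forecast of 24.0 kcal/mol for the barrier in free energy (harmonic, 1 atm) above the reactant at its lowest located minimum at ωB97M-V/def2-TZVP//B3LYP-D3(BJ)/def2-SVP in the gas phase lies 1.3 kcal/mol under the calculated value and counts as a hit.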